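Let us begin with what the forecaster could see, and what it could not. It had the structures, the bonds that change, the level and the medium; it had no energy, no length and no charge from the calculation. You are in the same seat now. Here is the step as it stood in front of the forecaster: `O=c1o[cH:2][c:3](Cl)[cH:9][cH:5]1.[CH:6]#[CH:8]>>O=C1O[C@H:2]2[C:3](Cl)=[CH:9][C@@H:5]1[CH:6]=[CH:8]2`.

The step drawn here, read from left to right, is a Diels-Alder reaction of a 2-pyrone with an alkyne. Partner A is `O=c1[cH:5][cH:9][c:3](Cl)[cH:2]o1`, which bears C2, C3, C5 and C9, and partner B is `[CH:6]#[CH:8]`, which bears C6 and C8.

What can you read off the drawing? Partner A is a six-membered ring with one oxygen in it, and the carbonyl carbon is bonded to that oxygen. C2 is bonded to the ring oxygen, C3 bears the chlorine and is bonded to C2 and C9, and C5 is bonded to C9 and to the carbonyl carbon. Two new bonds form: C5-C6 and C2-C8. On the right of the arrow, the ring oxygen and the carbonyl carbon make one two-atom bridge between C2 and C5, C3 and C9 make a second, and C6 and C8 make a third. The drawn product has C9-C3 as a double bond and C6-C8 as a double bond.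

How high should the climb be? The forecaster reasoned that partner B carried no activating group, and that no strong match with partner A would help. It reasoned that the ring would give up a degree of cyclic delocalization as it puckered. The forecaster concluded that both points would push the barrier up.

What about the two forming bonds? The forecaster argued that C2 and C5 were different termini. It reasoned that the oxygen-bearing C2 would carry more of the accepting character. The forecaster expected C2-C8 to be somewhat shorter than C5-C6. The forecaster expected a small gap between them because partner B was symmetric and unpolarized.

And the look of the transition state? The forecaster pictured it central on the path, neither product-like nor reactant-like.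

With those expectations on the table, turn to the calculation. One convention comes with it: energies are given in electronic energy at ωB97X-D/def2-SVP//B3LYP-D3(BJ)/def2-SVP in the gas phase, unless something else is named, and a barrier is counted from the separated molecules. How many stages does the path have? The path has a single stage.

How high is the climb? The calculation gives a barrier in electronic energy above the separated molecules at ωB97X-D/def2-SVP//B3LYP-D3(BJ)/def2-SVP in the gas phase that comes to 20.9 kcal/mol. The blind forecast of 30.0 kcal/mol for the barrier in electronic energy above the separated molecules at ωB97X-D/def2-SVP//B3LYP-D3(BJ)/def2-SVP in the gas phase came out 9.1 kcal/mol too high. Over the whole step you have a reaction energy in electronic energy between the separate, relaxed molecules of the two sides at ωB97X-D/def2-SVP//B3LYP-D3(BJ)/def2-SVP in the gas phase that comes to -46.7 kcal/mol.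

Now stand at the saddle point and measure the two forming bonds. The optimised structure has C5-C6 at 2.31 Å at the transition state. The forecast of 2.29 Å for C5-C6 came out 0.02 Å too short, which counts as a hit. At the other terminus of the ring, the structure shows C2-C8 at 2.16 Å. The forecast of 2.19 Å for C2-C8 came out 0.03 Å too long, which counts as a hit. For scale, the path closes with C5-C6 at 1.53 Å at the product end of the path and C2-C8 at 1.52 Å.

You need one more convention here: by bond order is meant the Wiberg bond order in the IAO basis, by charge the IAO charge, at B3LYP-D3(BJ)/def2-SVP. Inside the partners, what do the bonds look like at the saddle point? Around the ring, partner A shows a C9-C3 bond order of 1.41 at the transition state, a C5-C9 bond order of 1.42 and a C3-C2 bond order of 1.34. Partner B has a C6-C8 bond order of 2.53.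

And how far have the forming bonds come? The calculation assigns a C5-C6 bond order of 0.30 and a C2-C8 bond order of 0.36. C5-C6 has covered 30% of the way to its product bond order, and C2-C8 has covered 36% of the way to its product bond order. On average the two forming bonds stand at 33% of their change in bond order. The blind forecast that the transition state would be central does not hold: the saddle point is early.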